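Which groups sit on the reacting atoms and next to them? The step as drawn is `COc1cccc([C-:5]([CH:3]=[CH2:6])[N+:2](C)=[CH2:1])c1>>COc1cccc([C:5]2=[CH:3][CH2:6][CH2:1][N:2]2C)c1`.

As drawn, from left to right, this step is a 1,5-electrocyclisation of a C-vinyl azomethine ylide.

What does the reactant carry at these atoms? C5 has the formal negative charge and bears three groups: a phenyl ring with a methoxy group meta to the point of attachment, the vinyl group made up of C3 and C6, and N2. N2 has the formal positive charge, a methyl group and a double bond to C1, a methylene carbon. C6 is the methylene end of the vinyl group, and C3 bears one hydrogen.

What stands on the other side? The product is a neutral molecule with a five-membered ring that holds one nitrogen atom. In it, C5 bears the methoxyphenyl group and stands between N2 and C3, while C1 and C6 are neighbouring methylene carbons.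

Which bonds are new, and which are gone? C1-C6 forms and closes the ring; it is the one new bond. No bond breaks as drawn. N2-C1 drops to a single bond, and C3-C6 drops to a single bond. C5-C3 rises to a double bond.

One set of geometries, optimised at B3LYP-D3(BJ)/def2-SVP, serves both levels; by reaction energy is meant the difference between the reactant and the product, each at its lowest located minimum; the comparison is of electronic energies in the gas phase.

This step's reaction energy reads -42.3 kcal/mol at M06-2X/def2-TZVP and -46.6 kcal/mol at ωB97M-V/def2-TZVP: the reaction energy shifts by -4.3 kcal/mol.

Among the 124 steps counted for this class, the median shift is -3.5 kcal/mol, with eight of ten between -4.4 kcal/mol and -2.1 kcal/mol; this step is among those counted and lies inside that span.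

On a further step of the class, take 3.5 kcal/mol off its reaction energy at M06-2X/def2-TZVP to estimate the one at ωB97M-V/def2-TZVP, usually to within 1.4 kcal/mol (how far the span above reaches from its median); what the margin covers is the shift's spread among the counted steps, not the error of either level.

For this step the rule yields -42.3 kcal/mol less 3.5 kcal/mol, that is -45.8 kcal/mol; the calculation at ωB97M-V/def2-TZVP has -46.6 kcal/mol; 0.8 kcal/mol apart, inside the margin.

How often such an estimate holds was counted on some computed cases of the class; for further cases it may hold less often.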